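Begin at the reactant end of the path, with nothing but what is drawn: `C1CC1[N+:1](=[CH2:5])[O-:2].Brc1ccc([C:3]#[CH:4])cc1>>Brc1ccc([C:3]2=[CH:4][CH2:5][N:1](C3CC3)[O:2]2)cc1`. As drawn, from left to right, this step is a 1,3-dipolar cycloaddition of a nitrone to an alkyne.

On the left stand two separate molecules, and each deserves a hard look. In `C1CC1[N+:1](=[CH2:5])[O-:2]` N1 carries the formal positive charge and O2 the formal negative charge; N1 is joined to O2, to the methylene end C5 by a double bond, and to a cyclopropyl ring. In `Brc1ccc([C:3]#[CH:4])cc1` C3 and C4 are joined by a triple bond; C3 bears the bromophenyl ring and C4 bears one hydrogen. C5 and O2 are the two ends of the three-atom chain C5, N1, O2. Neither of them is bonded to C3 or C4 on the left.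

Now the right-hand side, `Brc1ccc([C:3]2=[CH:4][CH2:5][N:1](C3CC3)[O:2]2)cc1`. It holds a ring of five atoms: N1, O2, C3, C4 and C5. The cyclopropyl ring stays on N1 and the bromophenyl ring stays on C3. Two bonds must form for this: C5-C4 forms and O2-C3 forms. Both run between the two molecules of the left-hand side. C5-N1 drops to a single bond. The link between C3 and C4 is drawn as a double bond on the right.

A drawing carries no energy and no bond order; for those, only the calculation will do. Unless something else is named, barriers are counted from the complex of the two partners and given in electronic energy, in the gas phase, at B3LYP-D3(BJ)/def2-SVP. Bond orders are Wiberg bond orders in the IAO basis and charges are IAO charges.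

How far apart do C5 and C4 stand, and how far O2 and C3? 3% of the way along the stretch of the path in which the bonds change, the electronic energy at B3LYP-D3(BJ)/def2-SVP in the gas phase lies 6.8 kcal/mol above the complex of the two partners; C5-C4 measures 2.60 Å (bond order 0.07), O2-C3 measures 2.59 Å (0.05).

And the transition state: where does it lie? The transition state is reached at 35% of the stretch of the path in which the bonds change. How high does it stand? The climb comes out as a barrier of 14.1 kcal/mol at B3LYP-D3(BJ)/def2-SVP in the gas phase, in electronic energy, above the complex of the two partners. A second calculation gives a barrier of 18.0 kcal/mol at ωB97M-V/def2-TZVP//B3LYP-D3(BJ)/def2-SVP in the gas phase, in electronic energy, above the complex of the two partners. How far have C5-C4 and O2-C3 come there, taken as a pair? At the transition state the two forming bonds stand, on average, at 30% of their change in bond order; under 40% counts as early and over 60% as late, so it is early; the per cent of the stretch measures something else, the place on the way.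

Do C5-C4 and O2-C3 change together, or one after the other? Along the path C5-C4 changes before O2-C3. Where on the stretch does each bond reach the midpoint of its change? C5-C4 reaches half of its change at 40% of the stretch of the path in which the bonds change, and O2-C3 reaches half of its change at 66% of that stretch. The path has a single stage.

What has become of C5-C4 and O2-C3 once the saddle point lies behind? 75% of the way along the stretch of the path in which the bonds change, the electronic energy at B3LYP-D3(BJ)/def2-SVP in the gas phase lies 7.0 kcal/mol below the complex of the two partners; C5-C4 measures 1.57 Å (bond order 0.93), O2-C3 measures 1.87 Å (0.63). From the point at 75% of that stretch the energy has 34.1 kcal/mol yet to fall to the minimum at the product end of the path. The calculation finds a -41.1 kcal/mol reaction energy at B3LYP-D3(BJ)/def2-SVP in the gas phase, in electronic energy, between the minima at the two ends of the path.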